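Two paths leave from the same two molecules, and they differ in one thing: which end of the diene meets which carbon of the alkyne. Start by looking at what you have. The diene is `c1ccc(S[C:8]([CH:7]=[CH2:1])=[CH2:9])cc1`, and the alkyne is `N#C[C:5]#[CH:3]`. Read the chain of the diene from one end to the other: C1, C7, C8, C9. C1 and C9 are its two methylene ends, and C8 carries the sulfur with its phenyl ring. The alkyne offers two carbons: C3, which carries a hydrogen, and C5, which carries the cyano group. Each methylene end has to find one alkyne carbon. How many ways are there of pairing them? Two.

Here is the meta path as drawn: `c1ccc(S[C:8]([CH:7]=[CH2:1])=[CH2:9])cc1.N#C[C:5]#[CH:3]>>N#C[C:5]1=[CH:3][CH2:1][CH:7]=[C:8](Sc2ccccc2)[CH2:9]1`. C1 bonds to C3 and C9 bonds to C5, giving the new bonds C1-C3 and C9-C5. Now the para path as drawn: `c1ccc(S[C:8]([CH:7]=[CH2:1])=[CH2:9])cc1.N#C[C:5]#[CH:3]>>N#C[C:5]1=[CH:3][CH2:9][C:8](Sc2ccccc2)=[CH:7][CH2:1]1`. The partners swap, and the new bonds are C1-C5 and C9-C3. Walk around either product and you meet a ring of six atoms. In both, C7-C8 rises to a double bond, while C1-C7 and C8-C9 drop to single bonds and C3-C5 drops from a triple to a double bond. What tells the two products apart? Count the ring atoms between C5 and C8. In the meta product, C9 alone stands between them on the short way round. In the para product, two atoms stand between them on either way round.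

That leaves three open questions for you. How high is the barrier on each path? Can the two be told apart? And what distinguishes one transition state from the other?

Begin at the saddle points, where on both paths the reacting atoms form a ring of six atoms. You need one convention before talking about how far anything has come: the bond orders are of Wiberg's kind, in the IAO basis and the charges are IAO charges, at B3LYP-D3(BJ)/def2-SVP. Where do these saddle points stand along their paths? In the calculation, the transition state is early in both paths.

Now for the heights. Energies are given in electronic energy at ωB97M-V/def2-TZVP//B3LYP-D3(BJ)/def2-SVP in the gas phase and a barrier is counted from the separated molecules, unless something else is named. Set the two paths next to each other, and the calculation has it that the barrier in electronic energy above the separated molecules at ωB97M-V/def2-TZVP//B3LYP-D3(BJ)/def2-SVP in the gas phase on the para path, 18.0 kcal/mol, and that on the meta path, 18.3 kcal/mol, are about the same. Put as a single gap, the barrier in electronic energy above the separated molecules at ωB97M-V/def2-TZVP//B3LYP-D3(BJ)/def2-SVP in the gas phase of the meta path and that of the para path lie 0.3 kcal/mol apart, which counts as about the same. So what is the verdict? On these computed barriers, the para path and the meta path lie too close to name a winner. And what about the far end of each path, the finished ring? There, the reaction energy in electronic energy between the separate, relaxed molecules of the two sides at ωB97M-V/def2-TZVP//B3LYP-D3(BJ)/def2-SVP in the gas phase on the para path, -70.0 kcal/mol, and that on the meta path, -69.8 kcal/mol, are about the same.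

Next, you can look inside the two transition states. Several measures can be dealt with at once: the two paths are about the same in the mean share of their change in bond order that the two forming bonds have made, the charge on C1 and the charge on C9, all at the transition state. Your attention belongs on what differs. How does the synchronicity of the two paths compare? Here, the synchronicity at the para transition state, 0.54, is smaller than that at the meta transition state, 0.78. On the para path, which of the two new bonds has come further? The answer is that C9-C3 is further along than C1-C5 at the para transition state.

What charge do the two alkyne carbons carry at each saddle point? On the para path you find C3 with a charge of -0.14 e at the para transition state and C5 with a charge of -0.10 e. On the meta path you find C3 with a charge of -0.15 e at the meta transition state and C5 with a charge of -0.08 e.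

A second pair of barriers remains for you to set beside the first pair. The barrier in electronic energy above the separated molecules at B3LYP-D3(BJ)/def2-SVP in the gas phase on the meta path, 12.2 kcal/mol, is higher than that on the para path, 10.3 kcal/mol.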